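The bonds to be broken in `COB(OC)[C:1]1=[CH:2][C@H:9]2[O:4][C:6](=O)[C@:3]1(F)[CH:10]=[CH:11]2>>O=[C:6]=[O:4].COB(OC)[c:1]1[c:3](F)[cH:10][cH:11][cH:9][cH:2]1` are C3-C6 and C9-O4; two bonds break, and no bond forms between atoms that stand apart in the reactant. The step drawn here, read from left to right, is a retro-Diels-Alder loss of carbon dioxide from the bicyclic adduct of a 2-pyrone and an alkyne.

The reactant is a bicycle with two bridgehead carbons, C3 and C9, joined by three bridges. One bridge is the lactone unit, which runs from C3 through the carbonyl carbon C6 and the ring oxygen O4 to C9. A second bridge consists of C1 and C2, joined by a drawn double bond. The third consists of C10 and C11, likewise joined by a drawn double bond. C3-C6 and C9-O4 tie the lactone bridge to the two bridgeheads, and each breaks in the same step.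

The atoms C6 and O4 leave as carbon dioxide, along with the carbonyl oxygen that C6 already carries. O4-C6, drawn single in the reactant, rises to a double bond in that molecule. What stays behind is a benzene ring of six carbons. Its ring path runs through C1, C2, C9, C11, C10 and C3 and closes at C1. C1-C2 and C10-C11 are drawn double in the reactant, and C3-C1, C3-C10, C9-C2 and C11-C9 are drawn single; in the product each of these stands as a ring bond of the arene.

The drawing fixes the two ends of the step and nothing between them. What it does give is the set of groups at the reacting atoms, and the two bridgeheads differ. C3 carries a fluorine atom besides C1, C6 and C10, whereas C9 carries a hydrogen atom besides C2, O4 and C11. The dimethoxyboryl group stands on C1, next to C3, and C2, next to C9, bears a hydrogen atom. C10 and C11 each bear a hydrogen atom as well. In the product, the fluorine atom and the dimethoxyboryl group occupy the neighbouring ring carbons C3 and C1. Of the two breaking bonds, C3-C6 is a carbon-carbon bond at the fluorine-bearing bridgehead, and C9-O4 is a carbon-oxygen bond at the hydrogen-bearing one.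

How far a bond has come means the share that it has made of its change in Wiberg bond order between the path's two ends; energies are electronic, at B3LYP-D3(BJ)/def2-SVP, in the gas phase, counted from the minimum at the reactant end of the path. This step's barrier is 13.3 kcal/mol and its reaction energy -53.8 kcal/mol. The saddle point has C3-C6 at 1.76 Å (bond order 0.62) and C9-O4 at 1.92 Å (bond order 0.45). At the saddle point the two breaking bonds have come 39% of their way on the mean; its class, 372 steps computed alike, has a median of 39%, with eight of ten from 36% to 41%: this step lies inside that span. Of these steps the half with a reaction energy of -53.4 kcal/mol or under has its saddle points at a median of 39%, the other half at 39%: within a point of each other: in this class the two halves do not part; this step is of the more downhill half. Three classes computed alike, in the order of their median reaction energies, each with that median and with the median of how far the bonds have come at its saddle points: this step's class, 372 steps: -53.4 kcal/mol, 39%; a ring closure of an N-acyl nitrile imine to a 1,3,4-oxadiazole, 101 steps: -31.7 kcal/mol, 16%; a [1,7]-sigmatropic hydrogen shift, 381 steps: -0.7 kcal/mol, 50%. Over the steps of this step's class the bond in C3-C6's place is the further along at the saddle point in 0 of every 100, the one in C9-O4's place in 83; in 17 the two are level or no call can be made; in this step C9-O4 is the further along. Eight of ten or more of the steps of this step's class keep within 3 points of its median; allow for as much on a next step of the class. At the more reliable ωB97M-V/def2-TZVP the median reaction energy for the ring closure of an N-acyl nitrile imine to a 1,3,4-oxadiazole would be about -41 kcal/mol in place of -31.7 kcal/mol.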